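`CC(=O)/[CH:5]=[N+:1](/C)[O-:9].CC/[CH:7]=[CH:4]/C>>CC[C@@H:7]1[C@@H:5](C(C)=O)[N:1](C)[O:9][C@H:4]1C`

`CC(=O)/[CH:5]=[N+:1](/C)[O-:9].CO/[CH:7]=[CH:4]/C>>CO[C@H:7]1[C@H:5](C(C)=O)[N:1](C)[O:9][C@@H:4]1C`

The two reactions drawn here belong to one class: read from left to right, each is a 1,3-dipolar cycloaddition of a nitrone to an alkene.

The single change between the two structures lies on C7 of the alkene: the ethyl member carries an ethyl group there, and the methoxy member carries a methoxy group, joined to C7 through its oxygen atom. The nitrone is the same molecule in both reactions. In it, N1 is double-bonded to C5 and single-bonded to O9, with a formal positive charge on N1 and a formal negative charge on O9; a methyl group stands on N1 and an acetyl group on C5. In each alkene, C7 is double-bonded to C4, and C4 bears a methyl group, drawn trans to the group on C7. In both reactions two bonds form, C5-C7 and O9-C4. C5-N1 drops to a single bond, and C7-C4 drops to a single bond. The changed group sits directly on a reacting atom, C7, which is one end of the new C5-C7 bond. Each product is an isoxazolidine, a saturated five-membered ring of O9, N1, C5, C7 and C4 that bears no formal charge. Its ring carries the methyl group on N1, the acetyl group on C5, the ethyl or methoxy group on C7 and the methyl group on C4.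

Which barrier is the lower is said only for gaps over 1.0 kcal/mol; the barriers are given in electronic energy, in the gas phase; either member's barrier starts from the separated molecules; both levels use one set of geometries, optimised at B3LYP-D3(BJ)/def2-SVP.

At B3LYP-D3(BJ)/def2-SVP one finds a barrier of 9.8 kcal/mol for the ethyl member and of 10.4 kcal/mol for the methoxy member; the gap, 0.6 kcal/mol, is too close to call.

At B3LYP-D3(BJ)/def2-TZVP, the ethyl member has a barrier of 14.4 kcal/mol and the methoxy member one of 15.5 kcal/mol, a gap of 1.1 kcal/mol with the ethyl member as the lower.

Set against B3LYP-D3(BJ)/def2-SVP, B3LYP-D3(BJ)/def2-TZVP moves the ethyl member's barrier by +4.6 kcal/mol and the methoxy member's by +5.1 kcal/mol; the gap, the methoxy member's barrier less the ethyl member's, goes from +0.6 kcal/mol to +1.1 kcal/mol: a move of 0.5 kcal/mol.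

Across 348 counted pairs of 443 reactions in this class, a gap moves by 0.5 kcal/mol in the median where a barrier moves by 5.6 kcal/mol (sizes alone), and by 1.0 kcal/mol or less in eight pairs of ten; where the gap is called at B3LYP-D3(BJ)/def2-SVP, in 252 pairs, the order holds at B3LYP-D3(BJ)/def2-TZVP in 223, turns in 2 and is too close to call in 27; this pair is among those counted.

With a further pair of the class in view, the estimate of the gap at B3LYP-D3(BJ)/def2-TZVP is the gap at B3LYP-D3(BJ)/def2-SVP, to within 1.0 kcal/mol in eight cases of ten; a barrier by itself moves by 5.6 kcal/mol in the median, at least twice as far as a gap (0.5 kcal/mol); how true either level is lies outside these numbers.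

This pair's own move of the gap, 0.5 kcal/mol, lies within the 1.0 kcal/mol that covers eight cases of ten; the order of the two is too close to call at B3LYP-D3(BJ)/def2-SVP and called at B3LYP-D3(BJ)/def2-TZVP, with the ethyl member the lower.

How often such an estimate holds was counted on some computed cases of the class; for further cases it may hold less often.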